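The forecaster thought first of a shift: the carbamoyl carbon should hop from the nitrogen to the neighbouring methylene carbon. I want to follow that thought and then check it, item by item.

I start with what is drawn. The reactant is `C/[C:8](=C(/[O-])O)[N+:2]([C:6](N)=O)=[CH2:3]`. N2 carries a formal positive charge and has three carbon neighbours: C3, C6 and C8. C3 is a methylene end. C6 is the carbon of the carbamoyl group. C8 bears a methyl group and is tied to a carbon with a negatively charged oxygen and a hydroxyl group. The product is `C/[C:8](C(=O)O)=[N:2]\[CH2:3][C:6](N)=O`. There the formal charges are gone and a carboxylic acid group stands next to C8. I list the changes. C3-C6 forms. C6-N2 breaks. C8-N2 rises to a double bond. C3-N2 drops to a single bond. The bond from C8 to the carboxyl carbon also drops to a single bond, and the bond from that carbon to the oxygen that was negatively charged rises to a double bond. The three atoms C3, N2 and C6 make a ring of three at the transition state.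

Now the forecaster's reasoning. The forecaster pictured the negative end pushing electrons through C8 toward N2, and it reasoned that C6 would let go of N2 while bridging to C3. It expected the carbonyl of the migrating group to take up electron density in the bridged arrangement. It expected the loss of charge separation to make the step favourable, and it thought that this should ease the barrier. Against that, the forecaster judged the three-membered arrangement to be costly. From these two sides it guessed a barrier of middling height. For the geometry, the forecaster reasoned that the forming carbon-carbon contact should be the longer of the two. It guessed a central transition state.

I go to the geometry. I take the forming bond. The calculation gives C3-C6 measuring 1.97 Å at the transition state, against C3-C6 measuring 1.54 Å at the product end of the path. On this length, the blind forecast of 2.02 Å for C3-C6 at the transition state came out 0.05 Å too long, which counts as a hit. I move to the breaking bond. The calculation gives C6-N2 measuring 1.52 Å at the reactant end of the path, and then C6-N2 measuring 1.75 Å at the transition state. On this length, the forecast of 1.86 Å for C6-N2 came out 0.11 Å too long, which counts as a hit.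

Lengths are settled. Next I ask how far the bonds have come. I need a convention: by bond order is meant the Wiberg bond order in the IAO basis, by charge the IAO charge, at B3LYP-D3(BJ)/def2-SVP. The calculation gives C3-C6 with a bond order of 0.39 at the transition state and C6-N2 with a bond order of 0.46. The two flanking bonds come next: the saddle point shows C8-N2 with a bond order of 1.48 and C3-N2 with a bond order of 1.23. In terms of progress, C3-C6 has made 42% of its change in bond order, and C6-N2 has made 45% of its change in bond order. As for the pair, C6-N2 and C3-C6 are about equally far along at the transition state. As for the course of the path, along the path the bonds change in one stage. The calculation says that on average the two forming and breaking bonds stand at 43% of their change in bond order at the transition state. On the place of the saddle point: the blind forecast that the transition state would be central holds: the saddle point is central.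

A look at the charges. For the nitrogen the calculation gives 0.01 e on N2 at the reactant end of the path and -0.14 e on N2 at the transition state. For the migrating carbon it gives 0.53 e on C6 at the reactant end of the path and 0.51 e on C6 at the transition state.

Now the energies. I fix the convention once: unless something else is named, an energy here is an electronic energy at ωB97M-V/def2-TZVP on geometries from B3LYP-D3(BJ)/def2-SVP in the gas phase, and a barrier is counted from the minimum at the reactant end of the path. I take the whole step. The calculation gives a reaction energy in electronic energy between the minima at the two ends of the path at ωB97M-V/def2-TZVP//B3LYP-D3(BJ)/def2-SVP in the gas phase that comes to -27.0 kcal/mol. How high is the climb? I check two other levels before I commit. The calculation gives a 35.5 kcal/mol barrier in electronic energy above the minimum at the reactant end of the path at B3LYP-D3(BJ)/def2-SVP in the gas phase. It also gives a 35.1 kcal/mol barrier in electronic energy above the minimum at the reactant end of the path at M06-2X/def2-TZVP//B3LYP-D3(BJ)/def2-SVP in the gas phase. The number I am after is a 34.4 kcal/mol barrier in electronic energy above the minimum at the reactant end of the path at ωB97M-V/def2-TZVP//B3LYP-D3(BJ)/def2-SVP in the gas phase. On the barrier: the blind forecast of 24.0 kcal/mol for the barrier in electronic energy above the minimum at the reactant end of the path at ωB97M-V/def2-TZVP//B3LYP-D3(BJ)/def2-SVP in the gas phase came out 10.4 kcal/mol too low.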